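The bonds to be made in `Br[C:9]([CH:7]=[CH2:2])=[CH2:8].CC(C)(C)[C:6](c1ccccc1)=[S:4]>>CC(C)(C)[C@:6]1(c2ccccc2)[CH2:8][C:9](Br)=[CH:7][CH2:2][S:4]1` are C8-C6 and C2-S4, and the bond that gives way is the carbon-sulfur double bond C6-S4, which drops to a single bond. The step drawn here, read from left to right, is a hetero-Diels-Alder reaction of a diene with a thiocarbonyl compound. The diene, `[CH2:2]=[CH:7][C:9](=[CH2:8])Br`, is an open chain of four carbons, C8, C9, C7 and C2, with the double bonds C8-C9 and C7-C2 joined through the single bond C9-C7. Its two ends, C8 and C2, are methylene carbons. The inner carbon C9 carries the bromine atom, and the inner carbon C7 carries a hydrogen atom. The thiocarbonyl compound, `CC(C)(C)[C:6](=[S:4])c1ccccc1`, has its double bond between C6 and S4. C6 carries a tert-butyl group and a phenyl group, and S4 carries nothing beyond that double bond. C8, the end beside the bromine-bearing carbon, forms its new bond to C6, and C2, the end beside C7, forms its new bond to S4. Within the diene chain, C8-C9 drops to a single bond, C7-C2 drops to a single bond, and C9-C7 rises to a double bond. The product, `CC(C)(C)[C@:6]1(c2ccccc2)[CH2:8][C:9](Br)=[CH:7][CH2:2][S:4]1`, has a new six-membered ring of five carbons and one sulfur. In it C6 is a stereocentre bearing S4, C8, the tert-butyl group and the phenyl group, drawn as one configuration, and the bromine atom stands on the new double bond at C9. Gas phase, electronic energies, barriers from the separated molecules; the geometries come from B3LYP-D3(BJ)/def2-SVP. From M06-2X/def2-TZVP to ωB97M-V/def2-TZVP this step's barrier goes from 13.3 kcal/mol to 14.1 kcal/mol: by +0.8 kcal/mol. The moves of 148 steps computed alike in its class have the median +0.6 kcal/mol; eight of ten are found in the span from -0.5 kcal/mol to +1.2 kcal/mol: this step lies inside that span. A median move of +0.6 kcal/mol is less than the scatter around it: the allowance counts for more than the median; the class's median added to the barrier at M06-2X/def2-TZVP estimates the barrier at ωB97M-V/def2-TZVP for a next step computed alike, 1.1 kcal/mol being the allowance: eight of ten or more of the steps counted came within the allowance. Left as they are, this step's two barriers are 0.8 kcal/mol apart; the class's median added gives a sum of 13.9 kcal/mol, 0.2 kcal/mol away: within the allowance. This step belongs to the 148 steps counted.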